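`C=[C:1]([N:6]=[C:5](C)C)[C:4](N)=O`

Two labelled bonds are your business today, C4-N6 and C4-C1, one to be made and one to be broken, and both can be read off this drawing: `C=[C:1]([N:6]=[C:5](C)C)[C:4](N)=O>>C=[C-:1][N+:6]([C:4](N)=O)=[C:5](C)C`. The steps of one class all share one pattern of changing bonds between the same elements; in this step a carbon-nitrogen bond forms and a carbon-carbon bond breaks; the members are steps that start from one molecule, taken from two public data sets and computed anew. For the class it counts which bonds change and which of them share an atom, nothing else in the molecule; no member has more than 10 non-hydrogen atoms.

What do you have on the left? A single open-chain molecule built round C1. That carbon has three neighbours: a methylene end joined to it by a double bond, the nitrogen N6, and the carbon C4. And what is C4? It is the carbon of a primary amide group, so it bears an amino group and a carbonyl oxygen. What sits on the other side of the nitrogen? N6 is joined by a double bond to C5, and C5 bears two methyl groups. In the reactant C4 and N6 have no bond between them; each is bonded to C1.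

Now the change: C4-N6 forms and C4-C1 breaks in the same step. What is new on the right? N6 now bears three carbons, C1, C4 and C5, and carries a formal positive charge. C1 now bears only the methylene end and N6, and carries a formal negative charge.

One level throughout, B3LYP-D3(BJ)/def2-SVP, gas phase, geometries and harmonic frequencies included; in this class one molecule passes through the saddle point; each barrier is taken from the minimum at the reactant end of the path. To the electronic barrier is added the change in zero-point energy, the energy that a molecule's vibrations keep even at absolute zero. For this step the calculation gives 71.1 kcal/mol in electronic energy and 69.0 kcal/mol with zero-point energy: its correction is -2.1 kcal/mol. Among 250 steps of this class the correction runs from -3.1 kcal/mol to -1.7 kcal/mol in four cases of five, with -2.1 kcal/mol as its median; the step told here lies inside that range. On a further step of the class take 2.1 kcal/mol off the electronic barrier and keep a margin of 1.0 kcal/mol: that held in at least four of five counted steps. For this step the median correction gives 69.0 kcal/mol, the computed barrier 69.0 kcal/mol: a gap of 0.0 kcal/mol, inside the margin.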